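`CC(=O)[C:7]#[N+:6][O-:9].CO[C:3]#[CH:5]`

Let me list the bonds. C7-C5 forms. O9-C3 forms. Those are the two new bonds, and they join two molecules into one ring.

Now the molecules. I have `CC(=O)[C:7]#[N+:6][O-:9]`, a chain in which C7 is triply bonded to N6 as drawn, N6 carries a formal positive charge, and O9 carries a formal negative charge. C7 also holds an acetyl group. The other molecule is `CO[C:3]#[CH:5]`, an alkyne. C3 bears the methoxy group. C5 bears a hydrogen. The product is `CO[c:3]1[o:9][n:6][c:7](C(C)=O)[cH:5]1`, a ring of five atoms as drawn.

I check the connectivity in the product. C7 is bonded to C5. O9 is bonded to C3. The acetyl group stays on C7, and the methoxy group stays on C3, next to the ring oxygen. Good.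

The two triple bonds of the drawing end up as bonds of the ring. I note that and leave it. The two new bonds are what I want to follow.

My questions. Where on the path does the transition state lie? How high is it? Do the two new bonds change together or one after the other?

I need conventions before any number. For energies: unless something else is named, an energy here is an electronic energy at B3LYP-D3(BJ)/def2-SVP in the gas phase, and a barrier is counted from the complex of the two partners. For bonding: the bond orders are of Wiberg's kind, in the IAO basis.

I start with the top of the path. On its location, the transition state lies at 13% of the stretch of the path in which the bonds change. The height is next. The calculation gives a 7.9 kcal/mol barrier in electronic energy above the complex of the two partners at B3LYP-D3(BJ)/def2-SVP in the gas phase. On the same geometry, the second method yields a 13.1 kcal/mol barrier in electronic energy above the complex of the two partners at ωB97M-V/def2-TZVP//B3LYP-D3(BJ)/def2-SVP in the gas phase.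

Now I walk on toward the product. I pick another point. What I want to see there is the carbon-carbon contact on one side of the ring and the oxygen-carbon contact on the other. I look at both lengths, and both bond orders. In the computed path, at 24% of the stretch of the path in which the bonds change the electronic energy at B3LYP-D3(BJ)/def2-SVP in the gas phase is 3.1 kcal/mol above the complex of the two partners, with C7-C5 at 1.79 Å (bond order 0.63), O9-C3 at 3.22 Å (0.16).

I keep that in mind and move on. The next thing to look at is the oxygen end, where the ring has to close. I also want to see where the energy stands relative to the complex. I take one more point of the path, and there at 74% of that stretch the energy is -36.9 kcal/mol, with C7-C5 at 1.46 Å (bond order 1.06), O9-C3 at 2.08 Å (0.55).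

Two points, two pairs of lengths, two pairs of bond orders. They can be read side by side.

One question is left, the one about sequence. I ask it directly of the whole path, and the answer is that along the path C7-C5 changes before O9-C3.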